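Question: which bonds does the step below make and break, and what do its two sides come to in the calculation? The left side holds one molecule, `C[S@:8](=[O:4])[CH2:2][CH2:3]C1CC1`: a methyl group and O4 sit on S8, S8 is bonded to the methylene carbon C2, and the neighbouring carbon C3 bears the cyclopropyl group and H3. With its labels, the step is `C[S@:8](=[O:4])[CH2:2][CH2:3]C1CC1>>C[S:8][OH:4].C1CC1[CH:3]=[CH2:2]`. The step drawn here, read from left to right, is a sulfoxide syn elimination. The right side holds two molecules. In `C[S:8][OH:4]`, S8 bears the methyl group and a hydroxyl group made up of O4 and the former H3. The other molecule, `[CH2:2]=[CH:3]C1CC1`, is an alkene with C2 as its terminal methylene carbon and C3 as the alkene carbon bearing the cyclopropyl group. New on the product side is the H3-O4 bond. Gone are the H3-C3 bond and the C2-S8 bond. C3-C2 rises to a double bond, and S8-O4 drops to a single bond. S8 is drawn with a defined configuration on the left and with none on the right. The class is one in which one molecule becomes two; both reaction energies are taken between the separate, relaxed molecules of the two sides, the reactant side's energy being taken off the product side's; the level is B3LYP-D3(BJ)/def2-SVP in the gas phase, for geometries and harmonic frequencies too. The electronic reaction energy of this step, 10.2 kcal/mol, becomes 7.4 kcal/mol with zero-point energy: the correction amounts to -2.8 kcal/mol. The correction is a change in zero-point energy, the energy that every vibration keeps even at absolute zero: one molecule ends as two, so some vibrations have turned into free motion, and the product side holds less zero-point energy. Class aside, over 8,144 computed steps in which one molecule becomes two, none larger than 24 non-hydrogen atoms, the corrections centre on a median of -3.8 kcal/mol, with four in five between -5.0 kcal/mol and -2.4 kcal/mol; without a class to go by, the estimate is the electronic reaction energy less 3.8 kcal/mol, give or take 1.4 kcal/mol. Among 93 counted steps of this class the median correction is -2.9 kcal/mol; -3.2 kcal/mol to -2.5 kcal/mol holds four in five; this step lies inside that range. The reaction energy with zero-point energy of a further step of this class is estimated by its electronic reaction energy less 2.9 kcal/mol, the margin being 0.4 kcal/mol (how far that range reaches from its median); the margins told here describe the correction's spread, not the reaction energy's accuracy. Here the rule by the count of molecules yields 6.4 kcal/mol and the calculation 7.4 kcal/mol: a gap of 1.0 kcal/mol, inside that rule's margin of 1.4 kcal/mol. By the class's rule the estimate is 10.2 kcal/mol less 2.9 kcal/mol, or 7.3 kcal/mol: a gap of 0.1 kcal/mol to the computed 7.4 kcal/mol, inside that rule's margin of 0.4 kcal/mol; here the class's rule comes nearer. The def2-SVP basis is too small for the bonds of oxidised sulfur. This step's electronic reaction energy is better taken from ωB97M-V/def2-TZVP, which on the same geometries gives +18.1 kcal/mol.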